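I start with what is drawn. The starting structure is `C[C:7](=O)[CH2:8]N/[CH:2]=[CH:5]\O`. C7 is a ketone carbon with a methyl group on one side and the methylene C8 on the other. C8 is bonded to the nitrogen. The nitrogen carries a vinyl arm, C2 then C5, and C5 bears a hydroxyl group. That is all I need to lay out the paths.

Both paths change the same bonds. C8-C2 forms, and with the nitrogen that gives a ring of three atoms in the product. C7-C5 forms, which puts the acetyl group on the carbon that bears the hydroxyl group. C8-C7 breaks. C5-C2 drops to a single bond. The whole change is `C[C:7](=O)[CH2:8]N/[CH:2]=[CH:5]\O>>C[C:7](=O)[CH:5](O)[CH:2]1N[CH2:8]1`. Path 1 ends in `C[C:7](=O)[CH:5](O)[CH:2]1[CH2:8]N1`, drawn with no arrangement given at C5 and C2. Path 2 ends in `C[C:7](=O)[C@H:5](O)[C@H:2]1[CH2:8]N1`, where both of these carbons are specified. The constitution is one and the same. The paths make and break the same bonds, and the drawings do not tell whether their products differ. The starting structure is achiral, so the reaction gives both enantiomers, and the hand drawn cannot explain any gap between the paths. At the saddle point the reacting atoms C8, C2, C5 and C7 form a ring of four atoms on each path.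

What would someone say with only these drawings? The forecaster reasoned that the two paths share every bond change. It reasoned that any gap could come only from how the substituents are arranged across the two new bonds. The forecaster pictured one arrangement with the hydroxyl group turned toward the nitrogen and the acetyl group turned away from the ring. The forecaster assumed that path 2 was that arrangement. The forecaster expected that path 2 would have the somewhat lower barrier.

I need a convention for energies now: what follows is electronic energy at ωB97M-V/def2-TZVP on geometries from B3LYP-D3(BJ)/def2-SVP in the gas phase wherever nothing else is named, with each barrier counted from the minimum at the reactant end of the path. On the barriers, the blind forecast that path 2 would have the lower barrier does not hold: the barrier in electronic energy above the minimum at the reactant end of the path at ωB97M-V/def2-TZVP//B3LYP-D3(BJ)/def2-SVP in the gas phase on path 1, 82.4 kcal/mol, and that on path 2, 82.5 kcal/mol, are about the same.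

I put the gap down plainly. The barrier in electronic energy above the minimum at the reactant end of the path at ωB97M-V/def2-TZVP//B3LYP-D3(BJ)/def2-SVP in the gas phase of path 2 and that of path 1 lie 0.1 kcal/mol apart, which counts as about the same. The end points come next, and the calculation finds that the reaction energy in electronic energy between the minima at the two ends of the path at ωB97M-V/def2-TZVP//B3LYP-D3(BJ)/def2-SVP in the gas phase on path 1, 7.7 kcal/mol, and that on path 2, 7.7 kcal/mol, are about the same.

Now I walk into the transition state of path 1 and look at the lengths. C8-C2 at the transition state of path 1, 1.87 Å, and C7-C5, 1.86 Å, are about the same. C8-C7 at the transition state of path 1, 2.06 Å, is longer than C7-C5, 1.86 Å. Lengths of unlike bonds say nothing to me yet about progress. I need a yardstick: bond orders are Wiberg bond orders in the IAO basis, at B3LYP-D3(BJ)/def2-SVP. By that yardstick, at the transition state of path 1, C8-C2 is less advanced than C7-C5. I check the acetyl shift on its own, and at the transition state of path 1, C7-C5 and C8-C7 are about equally far along.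

Same questions for path 2. C8-C2 at the transition state of path 2, 1.87 Å, and C7-C5, 1.86 Å, are about the same, and C8-C7 at the transition state of path 2, 2.06 Å, is longer than C7-C5, 1.86 Å. On progress, at the transition state of path 2, C7-C5 is further along than C8-C2, while at the transition state of path 2, C7-C5 and C8-C7 are about equally far along.

Where along the way do the saddle points sit? In the optimised structures the transition state is central in both paths.

I set the two saddle points side by side. The two paths are about the same in the C8-C2 distance, the C7-C5 distance, the C8-C7 distance, the mean share of their change in bond order that the three forming and breaking bonds have made and the synchronicity, all at the transition state.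

One check remains, the level of the geometries themselves. Path 1 has an 83.3 kcal/mol barrier in electronic energy above the minimum at the reactant end of the path at B3LYP-D3(BJ)/def2-SVP in the gas phase on path 1. Path 2 has an 83.3 kcal/mol barrier in electronic energy above the minimum at the reactant end of the path at B3LYP-D3(BJ)/def2-SVP in the gas phase on path 2.

I commit to the verdict: path 1 and path 2 lie too close to name a winner, and their products may not differ at all.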